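Question: how high is the barrier of the step `FC(F)/[N:5]=[CH:3]/[CH:8]=[N+:1]=[N-:6]>>FC(F)[n:5]1[n:6][n:1][cH:8][cH:3]1`, and how does its number depend on the level of theory and the medium?

The difluoromethyl group sits on N5, the imine nitrogen, which is double-bonded to C3. C3 carries one hydrogen and is joined to C8, which also carries one hydrogen and starts the diazo group. C8 is bonded to N1, with its formal positive charge, and N1 to the terminal N6, with its formal negative charge. N5-N6 forms, so a five-membered ring closes from N5, N6, N1, C8 and C3. C3-C8 rises to a double bond, N5-C3 and C8-N1 drop to single bonds, and the difluoromethyl group stays on N5. The step drawn here, read from left to right, is a ring closure of an alpha-diazoimine to a 1,2,3-triazole.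

The forecaster reasoned that rotation around C3-C8 into the reactive s-cis form would carry a modest conformational cost. It reasoned that the lone pair of N5 would attack the electrophilic diazo terminus N6. The forecaster thought that the difluoromethyl group would withdraw electron density from that lone pair and would raise the barrier somewhat. It judged that a conjugated diazo group of this kind should close onto an imine nitrogen easily. The forecaster reasoned that aromatization would set the reaction energy. Although the drawn step loses a pi bond overall, the forecaster mistakenly expected a new sigma bond with no loss of bonding elsewhere. It thought the difluoromethyl group would change little in that.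

Energies are given in electronic energy at ωB97M-V/def2-TZVP//B3LYP-D3(BJ)/def2-SVP in the gas phase, unless something else is named, and a barrier is counted from the reactant at its lowest located minimum. The calculation assigns the ring closure an 11.2 kcal/mol barrier in electronic energy above the reactant at its lowest located minimum at ωB97M-V/def2-TZVP//B3LYP-D3(BJ)/def2-SVP in the gas phase. The blind forecast of 14.0 kcal/mol for the barrier in electronic energy above the reactant at its lowest located minimum at ωB97M-V/def2-TZVP//B3LYP-D3(BJ)/def2-SVP in the gas phase was 2.8 kcal/mol too high.

The same saddle point can now be read at other levels. Across them, the barrier in electronic energy above the reactant at its lowest located minimum in the gas phase, always with the saddle point and the minima on both sides as optimised at B3LYP-D3(BJ)/def2-SVP, comes to 9.5 kcal/mol at B3LYP-D3(BJ)/def2-SVP, 8.9 kcal/mol at B3LYP-D3(BJ)/6-31G(d), 13.4 kcal/mol at M06-2X/6-311+G(d,p) and 11.2 kcal/mol at ωB97M-V/def2-TZVP. The shifts are counted against the level of the geometry. For the first comparison, going from B3LYP-D3(BJ)/def2-SVP to B3LYP-D3(BJ)/6-31G(d)//B3LYP-D3(BJ)/def2-SVP, in electronic energy in the gas phase, moves the barrier, counted from the reactant at its lowest located minimum, by 0.6 kcal/mol, which counts as about the same. For the second, going from B3LYP-D3(BJ)/def2-SVP to M06-2X/6-311+G(d,p)//B3LYP-D3(BJ)/def2-SVP, in electronic energy in the gas phase, raises the barrier, counted from the reactant at its lowest located minimum, by 3.9 kcal/mol.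

The medium is the remaining question, and two solvents enter with two models each. Going from the gas phase to a conductor-like polarizable continuum model of acetonitrile at B3LYP-D3(BJ)/def2-SVP, in electronic energy, raises the barrier, counted from the reactant at its lowest located minimum, by 1.5 kcal/mol. With the second model of that solvent, going from the gas phase to the SMD (solvation model based on density) continuum model of acetonitrile at B3LYP-D3(BJ)/def2-SVP, in electronic energy, moves the barrier, counted from the reactant at its lowest located minimum, by 0.8 kcal/mol, which counts as about the same. Going from the gas phase to a conductor-like polarizable continuum model of toluene at B3LYP-D3(BJ)/def2-SVP, in electronic energy, moves the barrier, counted from the reactant at its lowest located minimum, by 0.8 kcal/mol, which counts as about the same. With the second model of that solvent too, going from the gas phase to the SMD (solvation model based on density) continuum model of toluene at B3LYP-D3(BJ)/def2-SVP, in electronic energy, moves the barrier, counted from the reactant at its lowest located minimum, by 0.1 kcal/mol, which counts as about the same.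

The step leads to the triazole. It has a -18.7 kcal/mol reaction energy in electronic energy between the minima at the two ends of the path at ωB97M-V/def2-TZVP//B3LYP-D3(BJ)/def2-SVP in the gas phase. It also has a -18.7 kcal/mol reaction energy in electronic energy between the separate, relaxed molecules of the two sides at ωB97M-V/def2-TZVP//B3LYP-D3(BJ)/def2-SVP in the gas phase. The path shows a -14.8 kcal/mol reaction energy in electronic energy between the minima at the two ends of the path at B3LYP-D3(BJ)/def2-SVP in the gas phase. Concerning the reaction energy, the blind forecast of -38.0 kcal/mol for the reaction energy in electronic energy between the separate, relaxed molecules of the two sides at ωB97M-V/def2-TZVP//B3LYP-D3(BJ)/def2-SVP in the gas phase was 19.3 kcal/mol too low.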